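Question: for the cycloaddition of an azide to the alkyne `C#CC(OC)OC`, drawn for the allyl member as `C=CC[N:5]=[N+:1]=[N-:9].COC(OC)[C:6]#[CH:4]>>C=CC[n:5]1[n:1][n:9][c:6](C(OC)OC)[cH:4]1`, how high is the barrier in each of five members that differ in the group on N5, and which other quantity changes from member to member along with it?

Two bonds have to be made, N5-C4 and N9-C6, and each joins an end atom of the azide chain to an atom of the alkyne. No bond is drawn as breaking outright. As drawn, N5-N1 and N1-N9 are the two double bonds of the azide chain and C4-C6 is the triple bond of the alkyne, and in the product all three are bonds inside the new ring. That ring has five atoms: N5, N1, N9, C6 and C4. N1, the central atom of the azide, ends up bonded to N5 and N9 alone. C4 carries the hydrogen of the alkyne. C6 carries a carbon with two methoxy groups and one hydrogen, and this group is the same in all five members. The pairing of the atoms is the same in all five as well: N5 is joined to the hydrogen-bearing C4, and N9 to C6.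

The alkyne stays one and the same molecule, and only the azide is varied. The five azides are `C=CC[N:5]=[N+:1]=[N-:9]` (allyl), `C[N:5]=[N+:1]=[N-:9]` (methyl), `C=C[N:5]=[N+:1]=[N-:9]` (vinyl), `CC[N:5]=[N+:1]=[N-:9]` (ethyl) and `COC[N:5]=[N+:1]=[N-:9]` (methoxymethyl). The variation sits directly on N5, itself one of the two azide atoms that take up a new bond, and N1 stands between it and N9. The group stays on N5 through the reaction: the vinyl member ends as `C=Cn1cc(C(OC)OC)nn1`, the methoxymethyl member as `COCn1cc(C(OC)OC)nn1`.

As drawn, the members fall into three groups by the atom bound to N5. In the vinyl member that atom is a carbon of a carbon-carbon double bond. In the allyl, ethyl and methoxymethyl members it is a methylene carbon, whose next neighbour is, in that order, a carbon of a double bond, a methyl carbon and an oxygen. In the methyl member it is a carbon with three hydrogens and no other heavy atom.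

How high are the five barriers, and do the members of a drawn group lie close together? For the energies that now come, unless something else is named, barriers are counted from the separated molecules and given in electronic energy, in the gas phase, at ωB97M-V/def2-TZVP//B3LYP-D3(BJ)/def2-SVP.

The allyl azide and the methyl azide come from two different groups, and they make the natural opening pair. Set side by side, the barrier in electronic energy above the separated molecules at ωB97M-V/def2-TZVP//B3LYP-D3(BJ)/def2-SVP in the gas phase for the allyl member, 18.0 kcal/mol, and that for the methyl member, 18.6 kcal/mol, are about the same. The azide with its double bond directly on N5 goes next to a saturated one: the barrier in electronic energy above the separated molecules at ωB97M-V/def2-TZVP//B3LYP-D3(BJ)/def2-SVP in the gas phase for the ethyl member, 18.3 kcal/mol, is lower than that for the vinyl member, 19.6 kcal/mol. The azide with the oxygen on its methylene carbon has an 18.2 kcal/mol barrier in electronic energy above the separated molecules at ωB97M-V/def2-TZVP//B3LYP-D3(BJ)/def2-SVP in the gas phase for the methoxymethyl member. Across all five, the calculation spans a range of 1.6 kcal/mol between the lowest and the highest value of the barrier in electronic energy above the separated molecules at ωB97M-V/def2-TZVP//B3LYP-D3(BJ)/def2-SVP in the gas phase in the series. Beside that stands a range of 1.3 kcal/mol between the lowest and the highest value of the barrier in electronic energy above the separated molecules at B3LYP-D3(BJ)/def2-SVP in the gas phase in the series.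

Which other quantity changes from member to member along with these barriers? One candidate at a time, and the energy of the whole reaction comes up for examination now. Does the reaction energy differ among the three drawn groups? In rising order of the reaction energy in electronic energy between the separate, relaxed molecules of the two sides at ωB97M-V/def2-TZVP//B3LYP-D3(BJ)/def2-SVP in the gas phase: the methyl member, -78.8 kcal/mol, and the allyl member, -78.4 kcal/mol, and the ethyl member, -77.9 kcal/mol, about the same; the methoxymethyl member, -76.8 kcal/mol; the vinyl member, -75.2 kcal/mol.

The next candidate is a length. How far apart are the atoms of each new bond at the transition state, and does the group on N5 show in the distance at its own end of the azide or at the other end? For the bond at the other end, in rising order of the length of N9-C6 at the transition state: the vinyl member, 2.15 Å; the methoxymethyl member, 2.19 Å, and the methyl member, 2.19 Å, and the allyl member, 2.20 Å, and the ethyl member, 2.20 Å, about the same.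

Each member can also be read on its own, with the two distances set against each other. N5-C4 at the transition state of the allyl member, 2.16 Å, is shorter than N9-C6, 2.20 Å, and N5-C4 at the transition state of the vinyl member, 2.21 Å, is longer than N9-C6, 2.15 Å. The two remaining members with a methylene or methyl carbon on N5 and a comparison in the calculation come next: N5-C4 at the transition state of the methyl member, 2.18 Å, and N9-C6, 2.19 Å, are about the same, and N5-C4 at the transition state of the methoxymethyl member, 2.17 Å, and N9-C6, 2.19 Å, are about the same. The ethyl azide completes the set, and its saddle point has 2.17 Å for N5-C4 and 2.20 Å for N9-C6 at the transition state of the ethyl member.

A distance gives the position of two atoms, and the last candidate concerns the bonds themselves. Bond orders are Wiberg bond orders in the IAO basis, at B3LYP-D3(BJ)/def2-SVP. With that measure, how far has each new bond come at the transition state, and is one of the two in front? For the position of the saddle point on the path, the transition state is early in all five members.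

The vinyl azide is the natural member to examine here, with its own group among the three. N5-C4 stands at 22% of its change in bond order at the transition state of the vinyl member, and N9-C6 stands at 23% of its change in bond order. N9-C6 and N5-C4 are about equally far along at the transition state of the vinyl member. The allyl azide, with a methylene carbon on N5, gives the pair to set beside it: N5-C4 stands at 23% of its change in bond order at the transition state of the allyl member, and N9-C6 stands at 21% of its change in bond order. N5-C4 and N9-C6 are about equally far along at the transition state of the allyl member.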